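Question: in `c1(nc(ccc1CNC([C@@H]1n2n(CC=C1)c(n([CH:2]CSc1ccc(cc1)F)c2=O)=O)=O)N)C.C(OC)(=O)[CH:7]=[CH2:4]>>O=C(NCc1c(C)nc(cc1)N)[C@@H]1n2n(c(n(c2=O)[C@@H:2]([CH2:4][CH:7]C(OC)=O)CSc2ccc(F)cc2)=O)CC=C1`, how close do the two reacting carbons stand at the saddle point, and how large is the barrier?

The drawing shows an attack of a carbon radical on an alkene that carries an acceptor group.

Start with the drawn structures. In the substrate, C2 carries the unpaired electron and one hydrogen. It is bonded to a ring nitrogen that stands between two carbonyl carbons, and to a methylene group whose sulfur bears the fluorophenyl ring. The methyl acrylate has the ester group on C7, and C4 is its terminal methylene carbon.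

C2-C4 forms as the one new bond, and no bond breaks. C4-C7, drawn double in the reactant, becomes a single bond. In the product, the unpaired electron stands on C7, beside the ester group.

What does the saddle point look like? How far apart are C2 and C4 there, and how far has C4-C7 stretched? The optimised transition state has a C2-C4 separation of 2.26 Å at the transition state and C4-C7 at 1.36 Å in the transition structure. The alkene bond of the methyl acrylate gives the comparison, with C4-C7 at 1.33 Å at the path's start. The bonds of the product complete the set, with a C2-C4 separation of 1.55 Å at the path's end and C4-C7 at 1.48 Å at the product end of the path.

How high is the climb to this saddle point? Here, values are gas-phase electronic energy, counted from the partners' complex. Geometries and energies come from a neural network potential, OrbMol v2. The addition of C2 to C4 has a barrier of 6.8 kcal/mol. A single conformer and arrangement of the partners was followed, and a lower one is not ruled out.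

What energy separates the two sides of the step? The calculation gives a -19.2 kcal/mol reaction energy, between the path's two minima. The potential was trained to match ωB97M-V/def2-TZVPD.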